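Bonds to make and break in `[CH2:5]=[S+:8][O-:2].CC(C)C(=O)[CH:7]=[CH2:1]>>CC(C)C(=O)[C@@H:7]1[CH2:5][S:8][O:2][CH2:1]1`: C5-C7 forms and O2-C1 forms, two new bonds in all. C5-S8 drops to a single bond, and C7-C1 drops to a single bond. S8-O2 is drawn as a single bond on both sides of the arrow. Nothing is drawn as cut outright.

The step drawn here, read from left to right, is a 1,3-dipolar cycloaddition of a sulfine (a thiocarbonyl oxide) to an alkene.

Now the partners, atom by atom, for my own later use. The sulfine `[CH2:5]=[S+:8][O-:2]` carries no substituents at all: C5 is a methylene end with two hydrogens, S8 stands in the middle with a formal plus charge, and O2 is the terminal atom with a formal minus charge. The alkene `CC(C)C(=O)[CH:7]=[CH2:1]` is a vinyl ketone. C1 is its methylene end, with two hydrogens and no other group. C7 carries one hydrogen and the carbonyl carbon of the ketone. The other side of that carbonyl carries an isopropyl group, so the one substituent of the alkene stands on C7, and the isopropyl group is one atom further out.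

Which end meets which, as drawn: C5 of the sulfine joins the substituted alkene carbon C7, and O2 joins the unsubstituted end C1.

Then walk round the product `CC(C)C(=O)[C@@H:7]1[CH2:5][S:8][O:2][CH2:1]1`: C7, C5, S8, O2, C1 and back to C7. That is a saturated ring of five members with sulfur and oxygen as neighbours, and neither S8 nor O2 has a formal charge any more. No hydrogen moves. C5 and C1 are both methylene carbons in the ring, one bonded to sulfur and the other to oxygen. C7 keeps its hydrogen, still carries the ketone, and is the one stereocentre drawn. The carbonyl group and the isopropyl group are the same on both sides of the arrow.

So the bookkeeping is short: three atoms of the sulfine, C5, S8 and O2, meet two atoms of the alkene, C7 and C1. At the saddle point these reacting atoms form a ring of five atoms, and the shape there is endo, with the ketone's carbonyl group s-cis to the reacting C7-C1 double bond.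

Energies are electronic, at B3LYP-D3(BJ)/def2-SVP in the gas phase, counted from the complex of the two partners; how far a bond has come means the share made of its change in Wiberg bond order between the path's two ends. 11.6 kcal/mol is the barrier, -36.4 kcal/mol the reaction energy. The saddle point in numbers: C5-C7 2.38 Å (bond order 0.30) and O2-C1 1.97 Å (bond order 0.43). There the two forming bonds have come 36% of their way on the mean; in its class, 299 steps computed alike, the median is 37% and eight of ten lie between 33% and 39%: this step lies inside that span. Cut in two at their median reaction energy, -30.6 kcal/mol, these steps part so: the more downhill half has its saddle points at a median of 36%, the other half at 38%: in this class the bonds have come less far at the saddle points of the more downhill steps; this step is of the more downhill half. Beside two other classes computed alike, from the most downhill on, each with its median reaction energy and the median of how far the bonds have come at its saddle points: 205 steps of the kind a 1,3-dipolar cycloaddition of a nitrile sulfide to an alkyne: -75.4 kcal/mol, 18%; this step's own class, 299 steps: -30.6 kcal/mol, 37%; 210 steps of the kind an electrocyclic ring opening of a cyclobutene: -9.5 kcal/mol, 45%. Within 4 points of the median of this step's class: there lie eight of ten or more of its steps, and so much a next step of the class has to allow for; less far the more downhill that next step is. A basis as small as def2-SVP describes oxidised sulfur poorly. On the same geometries the more reliable ωB97M-V/def2-TZVP gives this step a barrier of 19.9 kcal/mol and a reaction energy of -30.3 kcal/mol. At ωB97M-V/def2-TZVP the median reaction energy for this step's class would be about -27 kcal/mol in place of -30.6 kcal/mol. At ωB97M-V/def2-TZVP the median reaction energy for the 1,3-dipolar cycloaddition of a nitrile sulfide to an alkyne would be about -83 kcal/mol in place of -75.4 kcal/mol.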